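`N#CC[C@@H]1C[C@@H:1]2[CH:8]=[N:2][C@H:4]1[N:3]=[N:7]2`

How far does the barrier of this step differ from one level of theory to the next?

Let us begin with the structures. In the reactant, C1 carries C8, N7 and a ring methylene group. C4 carries N2, N3 and a ring carbon, and that ring carbon bears the cyanomethyl group, right next to C4. Three bridges link C1 and C4: N7 and N3 joined by a double bond, C8 and N2 joined by a double bond, and the two saturated ring carbons. Written out, the step is `N#CC[C@@H]1C[C@@H:1]2[CH:8]=[N:2][C@H:4]1[N:3]=[N:7]2>>N#CC[C@@H]1C[CH:1]=[CH:8][N:2]=[CH:4]1.[N:7]#[N:3]`.

The step drawn here, read from left to right, is a retro-Diels-Alder loss of dinitrogen from the bridged adduct of an azine and an alkene or allene.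

Two bonds break, C1-N7 and N3-C4, and N3 and N7 leave as a triple-bonded molecule. In the ring that stays behind, C1-C8 rises to a double bond, C4-N2 rises to a double bond, and N2-C8 drops to a single bond. That ring holds six atoms.

So, how high is the barrier at the level where the structures were found? What do other levels give on those structures? And what becomes of the reaction energy at each?

The saddle point and the minima on both sides were optimised at B3LYP-D3(BJ)/def2-SVP, and every other level here is a single point on those structures. Throughout, energies are given in electronic energy at B3LYP-D3(BJ)/def2-SVP in the gas phase and a barrier is counted from the reactant at its lowest located minimum, unless something else is named. For the step itself, the calculation finds a barrier of 7.8 kcal/mol in electronic energy above the reactant at its lowest located minimum at B3LYP-D3(BJ)/def2-SVP in the gas phase. The first single-point level yields a barrier of 7.3 kcal/mol in electronic energy above the reactant at its lowest located minimum at B3LYP/6-31G(d)//B3LYP-D3(BJ)/def2-SVP in the gas phase. The second brings a barrier of 11.5 kcal/mol in electronic energy above the reactant at its lowest located minimum at PBE0-D3(BJ)/def2-SVP//B3LYP-D3(BJ)/def2-SVP in the gas phase.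

Now the two sides of the step, each taken on its own. The reaction comes out with a -30.5 kcal/mol reaction energy in electronic energy between the separate, relaxed molecules of the two sides at B3LYP-D3(BJ)/def2-SVP in the gas phase. The first single-point level yields a -33.2 kcal/mol reaction energy in electronic energy between the separate, relaxed molecules of the two sides at B3LYP/6-31G(d)//B3LYP-D3(BJ)/def2-SVP in the gas phase. The second brings a -22.4 kcal/mol reaction energy in electronic energy between the separate, relaxed molecules of the two sides at PBE0-D3(BJ)/def2-SVP//B3LYP-D3(BJ)/def2-SVP in the gas phase.

How far do the barriers lie from the value at the geometry's own level? Taking the levels in the order already used, from B3LYP-D3(BJ)/def2-SVP to B3LYP/6-31G(d)//B3LYP-D3(BJ)/def2-SVP the barrier, counted from the reactant at its lowest located minimum, moves by 0.5 kcal/mol: the two values count as about the same; both barriers are in electronic energy in the gas phase. For the remaining level, from B3LYP-D3(BJ)/def2-SVP to PBE0-D3(BJ)/def2-SVP//B3LYP-D3(BJ)/def2-SVP the barrier, counted from the reactant at its lowest located minimum, rises by 3.7 kcal/mol; both barriers are in electronic energy in the gas phase.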